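`C[C:1](=[O:2])[CH:8]=[C:3]=[O:7].CC[C:10]#[CH:5]>>CC[c:10]1[o:2][c:1](C)[cH:8][c:3](=[O:7])[cH:5]1`

`C[C:1](=[O:2])[CH:8]=[C:3]=[O:7].FC(F)(F)[C:10]#[CH:5]>>C[c:1]1[o:2][c:10](C(F)(F)F)[cH:5][c:3](=[O:7])[cH:8]1`

Each of the two reactions drawn here, read from left to right, is a [4+2] cycloaddition of an alpha-oxoketene with an alkyne to a 4H-pyran-4-one.

The ethyl member and the trifluoromethyl member differ in one group: the substituent on C10 of the alkyne, an ethyl group in one and a trifluoromethyl group in the other. The partner in both is the same alpha-oxoketene, a chain in which C1 carries a methyl group and the carbonyl oxygen O2 and is joined through C8, which bears one hydrogen, to the ketene carbon C3, with O7 on C3. Each alkyne is terminal: C10 and C5 share the triple bond, and C5 bears a hydrogen. Two bonds form, O2-C10 and C3-C5, and the drawing marks no bond as broken. O2-C1 drops to a single bond, C8-C3 drops to a single bond, C1-C8 rises to a double bond, and C10-C5 drops to a double bond. The changed group sits directly on a reacting atom: C10 is the carbon that takes the new bond to O2. Each product is a six-membered ring of five carbons and one oxygen. In it, C3 carries O7, C1 carries the methyl group, and C10 carries the ethyl or trifluoromethyl group.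

No lower barrier is named where the two lie within 1.0 kcal/mol; each structure is optimised at B3LYP-D3(BJ)/def2-SVP, and the harmonic frequencies are computed on it at the same level; the two barriers have the same kind of zero: the separated molecules; every barrier below is computed at B3LYP-D3(BJ)/def2-SVP in the gas phase; zero-point-corrected means that the zero-point energy of the harmonic vibrations is added to the electronic energy.

In electronic energy, the ethyl member has a barrier of 12.2 kcal/mol and the trifluoromethyl member one of 14.7 kcal/mol; between the two lies a gap of 2.5 kcal/mol, the ethyl member being the lower.

In the zero-point-corrected energy the barrier is 13.0 kcal/mol for the ethyl member and 15.6 kcal/mol for the trifluoromethyl member; the ethyl member's is the lower by 2.6 kcal/mol.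

The barriers move by +0.8 kcal/mol for the ethyl member and by +0.9 kcal/mol for the trifluoromethyl member between electronic energy and the zero-point-corrected energy: the gap (the trifluoromethyl member's barrier less the ethyl member's) goes from +2.5 kcal/mol to +2.6 kcal/mol and so moves by 0.1 kcal/mol.

Across 299 counted pairs of 216 reactions in this class, a single barrier moves by a median of 1.0 kcal/mol, the gap of a pair by a median of 0.1 kcal/mol, signs left aside; eight of ten gaps stay within 0.2 kcal/mol; of the 196 pairs whose gap is called in electronic energy, the order in the zero-point-corrected energy is the same in 194, the reverse in none and too close to call in 2; this pair is one of those counted.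

With a further pair of the class in view, the estimate of the gap in the zero-point-corrected energy is the gap in electronic energy, to within 0.2 kcal/mol in eight cases of ten; a single barrier is another matter: its median move, 1.0 kcal/mol, is at least twice the gap's, 0.1 kcal/mol; the 0.2 kcal/mol comes from the spread of the gaps' moves and says nothing of the error of the harmonic treatment.

Here the gap moves by 0.1 kcal/mol, which is within the allowance of 0.2 kcal/mol; the ethyl member has the lower barrier in electronic energy and in the zero-point-corrected energy alike: the order holds.

How often such an estimate holds was counted on some computed cases of the class; for further cases it may hold less often.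

Outside that comparison, on the same geometries, the more reliable ωB97M-V/def2-TZVP gives electronic barriers of 20.1 kcal/mol for the ethyl member and 22.7 kcal/mol for the trifluoromethyl member.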